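How far can the median of a class stand in for one of its members? Here is a case to try the question on, read by somebody who usually draws arrows and leaves the computing to others.

The starting material is `CNC(=O)CO`, an amide whose nitrogen carries one hydrogen and a methyl group, with a hydroxymethyl group on the carbonyl carbon. With labels it reads `O=[C:6](CO)[NH:9][CH3:4]`. The product is `O=[C:6](CO)[NH2+:9][CH2-:4]`. Comparing the two drawings, H4 leaves the methyl carbon C4 and ends up on the neighbouring nitrogen N9. C4-H4 breaks and N9-H4 forms. What remains is drawn with a negative formal charge on C4 and a positive one on N9, two charged atoms bonded directly to one another. The hydrogen moves between adjacent atoms, so the reacting atoms C4, N9 and H4 make a ring of three at the transition state. The rest of the molecule is drawn the same on both sides.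

What can be said about the height of the climb before this case itself is computed? One way is to look at relatives.

What makes these reactions one class: N9-H4 forms, C4-H4 breaks, and N9-C6 changes its bond order; one reactant molecule; the data set of Grambow, Pattanaik and Green, computed anew at B3LYP-D3(BJ)/def2-SVP. Nothing else is shared by rule. The numbers of the class are counted over 52 of the reactions of this class from the data set of Grambow, Pattanaik and Green that we have computed anew, drawn by lot, each with a path of our own that joins its two ends.

A word on conventions is needed now: energies are given in electronic energy at ωB97M-V/def2-TZVP//B3LYP-D3(BJ)/def2-SVP in the gas phase, unless something else is named, and a barrier is counted from the minimum at the reactant end of the path. Over the set just named, the calculations give a median barrier of the class of 69.9 kcal/mol in electronic energy above the minimum at the reactant end of the path. Toward the upper end of the spread stands a 90th-percentile barrier of the class of 83.9 kcal/mol. The products of the set are costly too, with a median reaction energy of the class of 50.1 kcal/mol in electronic energy.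

How does the card do when it is asked about our amide? In the event, the class card's estimate of 69.8 kcal/mol for the barrier in electronic energy above the minimum at the reactant end of the path at ωB97M-V/def2-TZVP//B3LYP-D3(BJ)/def2-SVP in the gas phase, made without this reaction, came out 27.5 kcal/mol too low. How well does such an estimate do across the set? The test of leaving members out yields a mean absolute error of 6.9 kcal/mol for the card's own estimate of the barrier in electronic energy (the median of the other members), each member left out in turn, and for 13% of the members the left-out estimate lies within two kcal/mol of the calculated barrier.

Now to the amide's own energies. For the hydrogen shift itself the calculation finds a barrier of 97.3 kcal/mol in electronic energy above the minimum at the reactant end of the path at ωB97M-V/def2-TZVP//B3LYP-D3(BJ)/def2-SVP in the gas phase. The charge-separated product comes with a reaction energy of 78.0 kcal/mol in electronic energy between the minima at the two ends of the path at ωB97M-V/def2-TZVP//B3LYP-D3(BJ)/def2-SVP in the gas phase. As for where the saddle point lies along the way, this is a late transition state.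

What about the geometry, where do the two bonds to H4 stand at the top? The set has a median N9-H4 length of 1.18 Å at the transition states of the class and a 90th-percentile C4-H4 length of 1.57 Å. For the forming bond, the class card's estimate of 1.18 Å for N9-H4 at the transition state, made without this reaction, came out 0.11 Å too long. For the breaking bond, the class card's estimate of 1.39 Å for C4-H4 at the transition state, made without this reaction, came out 0.17 Å too short. The optimised saddle point of this reaction has N9-H4 at 1.07 Å and C4-H4 at 1.56 Å at the transition state.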